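In `CC[n:8]1[n:2][c:3](CC(C)C)[o:1][c:9]1=O>>CC[N-:8][N+:2]#[C:3]CC(C)C.O=[C:9]=[O:1]`, an ethyl group sits on N8 and an isobutyl group, joined through its methylene end, sits on C3. The step drawn here, read from left to right, is a loss of carbon dioxide from a 1,3,4-oxadiazol-2(3H)-one to a nitrile imine. The reactant is a neutral ring of five atoms, which run N8, N2, C3, O1, C9 and back to N8. C9 also carries a carbonyl oxygen, so it has three oxygen or nitrogen contacts in all: N8, O1 and that oxygen. Two bonds break, C3-O1 and N8-C9. Each of them joins one atom of the pair O1 and C9 to one atom of the chain that remains. C9, O1 and the carbonyl oxygen leave as carbon dioxide, where C9-O1 is drawn as a double bond. The other product is an open chain that reads ethyl, N8, N2, C3, isobutyl. In this chain, C3-N2 is drawn as a triple bond, N2 bears a positive formal charge and N8 bears a negative one. C3 has no oxygen on it in this product, and N8 has no carbon of the former ring on it. As its zero a barrier has the reactant at its lowest located minimum; all barriers rest on electronic energies from B3LYP-D3(BJ)/def2-SVP; the structures are the gas-phase ones throughout, and a solvent model is laid on them in single-point calculations. The barrier of this step is 47.7 kcal/mol in a conductor-like polarizable continuum model of acetonitrile, 48.4 kcal/mol in the SMD (solvation model based on density) continuum model of acetonitrile: a change of +0.7 kcal/mol. Looking at all 111 counted steps of this class, eight of ten shifts lie from +0.2 kcal/mol to +0.8 kcal/mol, around a median of +0.5 kcal/mol; this step is one of the counted; it lies within that span. If a further step of this class is in question, add 0.5 kcal/mol to the value in the conductor-like model of acetonitrile, and the result estimates that step's barrier in the SMD model of acetonitrile, the margin being 0.3 kcal/mol (so far does the span reach from its median); that margin is on the change of model alone; with 0.3 kcal/mol of margin on 0.5 kcal/mol, eight cases of ten share the sign of the shift, while its size runs from +0.2 kcal/mol to +0.8 kcal/mol. On the present step 47.7 kcal/mol plus 0.5 kcal/mol comes out at 48.2 kcal/mol; the calculation in the SMD model of acetonitrile gives 48.4 kcal/mol, and that leaves 0.2 kcal/mol, inside the margin; with nothing added the gap would be 0.7 kcal/mol.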